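How much does the group on the opposite side of the pyridine ring matter when an azide closes onto the ring nitrogen?

Let's begin with the acetyl member as drawn: `CC(=O)c1cc(C)[c:2]([N:6]=[N+:9]=[N-:5])[n:7]c1>>CC(=O)c1cc(C)[c:2]2[n:7](c1)[n:5][n:9][n:6]2`. C2 carries the azide chain, which runs through N6 and N9 to N5. One neighbour of C2 is the ring nitrogen N7, and the other is a ring carbon bearing a methyl group. The closure joins N7 to N5, and N7-N5 is the new bond. The product carries a five-membered ring fused to the pyridine ring.

Every member closes that same bond and keeps that same methyl group. What changes is the group on the ring carbon across from C2, with one ring carbon between it and N7. Besides the acetyl member, the series holds the ethoxy member `CCOc1cnc(N=[N+]=[N-])c(C)c1`, the ethyl member `CCc1cnc(N=[N+]=[N-])c(C)c1` and the propanoyl member `CCC(=O)c1cnc(N=[N+]=[N-])c(C)c1`. As drawn, the acetyl and propanoyl groups both attach through a carbonyl carbon, the ethoxy group attaches through oxygen, and the ethyl group attaches through a methylene carbon.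

Now for what one might predict from these drawings alone. The forecaster reasoned that N7 would take on positive character as it attacked N5. It reasoned that the barrier should depend on how well the ring could tolerate that charge. The forecaster expected that a donor at this position would lower the barrier and that an acceptor would raise it. The ethoxy oxygen should feed its lone pair into the ring and give the lowest barrier. The weakly donating ethyl group should come next. The two carbonyl groups should pull electron density from the ring and carry the highest barriers. The forecaster judged that the longer chain of the propanoyl group would slightly soften its withdrawal and place it just below acetyl.

Now we can turn to the energies. Energies are given in electronic energy at ωB97M-V/def2-TZVP//B3LYP-D3(BJ)/def2-SVP in the gas phase and a barrier is counted from the reactant at its lowest located minimum, unless something else is named.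

The blind forecast that the barriers would rise in the order the ethoxy member, the ethyl member, the propanoyl member and the acetyl member does not hold: in rising order of the barrier in electronic energy above the reactant at its lowest located minimum at ωB97M-V/def2-TZVP//B3LYP-D3(BJ)/def2-SVP in the gas phase: the ethyl member, 19.3 kcal/mol, and the acetyl member, 19.7 kcal/mol, and the propanoyl member, 19.7 kcal/mol, about the same; the ethoxy member, 20.8 kcal/mol. The four members cover a range of 1.5 kcal/mol between the lowest and the highest value of the barrier in electronic energy above the reactant at its lowest located minimum at ωB97M-V/def2-TZVP//B3LYP-D3(BJ)/def2-SVP in the gas phase in the series.

What else changes from one member to the next? Let's take the reaction energy first. In rising order of the reaction energy in electronic energy between the reactant and the product, each at its lowest located minimum at ωB97M-V/def2-TZVP//B3LYP-D3(BJ)/def2-SVP in the gas phase: the ethoxy member, -6.7 kcal/mol, and the ethyl member, -6.5 kcal/mol, about the same; the propanoyl member, -4.8 kcal/mol, and the acetyl member, -4.7 kcal/mol, about the same.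

Next comes the progress of the closure at the saddle point, and we need one definition for that. By bond order is meant the Wiberg bond order in the IAO basis, by charge the IAO charge, at B3LYP-D3(BJ)/def2-SVP. The transition state is early in all four members. The two carbonyl members have N7-N5 measuring 1.99 Å at the transition state of the acetyl member and N7-N5 measuring 1.99 Å at the transition state of the propanoyl member. The other two members show N7-N5 measuring 1.99 Å at the transition state of the ethoxy member and N7-N5 measuring 2.00 Å at the transition state of the ethyl member.

Finally, look at the charge on the atom that receives the new bond. The two carbonyl members have N5 with a charge of -0.06 e at the transition state of the acetyl member and N5 with a charge of -0.06 e at the transition state of the propanoyl member. The remaining pair show N5 with a charge of -0.09 e at the transition state of the ethoxy member and N5 with a charge of -0.08 e at the transition state of the ethyl member.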